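`CC(C)/[CH:9]=[S+:1]/[O-:6].c1coc([C:8]#[CH:4])c1>>CC(C)[C@@H:9]1[S:1][O:6][CH:4]=[C:8]1c1ccco1`

`Clc1ccc(/[CH:9]=[S+:1]/[O-:6])cc1.c1coc([C:8]#[CH:4])c1>>Clc1ccc([C@@H:9]2[S:1][O:6][CH:4]=[C:8]2c2ccco2)cc1`

Each of the two reactions drawn here, read from left to right, is a 1,3-dipolar cycloaddition of a sulfine (a thiocarbonyl oxide) to an alkyne.

The isopropyl member and the 4-chlorophenyl member start from the same alkyne and make the same ring bonds. That alkyne is a terminal one: C4 carries a hydrogen, C8 carries a furan ring through the ring carbon next to the ring oxygen, and a triple bond joins C8 and C4. The other partner in each reaction is a sulfine. Its C9 is double-bonded to S1, S1 carries a formal positive charge, and O6, bonded to S1, carries a formal negative charge. C9 also carries one hydrogen and the group that differs.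

Two bonds form: C9-C8 and O6-C4. No bond is drawn as breaking. C9-S1 drops to a single bond, and C8-C4 goes from a triple bond to a double bond.

The changed group sits on C9, directly on an atom that gains a bond. In the isopropyl member it is an isopropyl group, attached through its central carbon. In the 4-chlorophenyl member it is a benzene ring attached to C9, with chlorine on the ring carbon opposite that attachment.

Each product is a neutral five-membered ring of C9, S1, O6, C4 and C8, with sulfur and oxygen bonded to each other. C9 is now a stereocentre bearing its hydrogen and the changed group, the furan ring stays on C8, and C4 keeps its hydrogen.

One set of geometries, from B3LYP-D3(BJ)/def2-SVP, serves both kinds of energy, and the harmonic frequencies come from there too; all barriers here come from one level, B3LYP-D3(BJ)/def2-SVP, in the gas phase; which barrier is the lower is said only for gaps over 1.0 kcal/mol; both members' barriers are counted from the separated molecules; the zero-point-corrected energy is the electronic energy plus the zero-point energy of the harmonic vibrations.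

For the isopropyl member the barrier in electronic energy is 10.1 kcal/mol, for the 4-chlorophenyl member it is 7.8 kcal/mol: the 4-chlorophenyl member has the lower one, by 2.3 kcal/mol.

The isopropyl member comes to a barrier of 11.2 kcal/mol in the zero-point-corrected energy, the 4-chlorophenyl member to one of 8.6 kcal/mol, a gap of 2.6 kcal/mol with the 4-chlorophenyl member as the lower.

The barriers move by +1.1 kcal/mol for the isopropyl member and by +0.8 kcal/mol for the 4-chlorophenyl member between electronic energy and the zero-point-corrected energy: the gap (the 4-chlorophenyl member's barrier less the isopropyl member's) goes from -2.3 kcal/mol to -2.6 kcal/mol and so moves by 0.3 kcal/mol.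

Among 562 counted pairs that 457 reactions of the class form, barriers move by 1.0 kcal/mol in the median, gaps by 0.1 kcal/mol, each taken without its sign; in eight of ten pairs the gap moves by 0.3 kcal/mol at most; counted over the 276 pairs whose gap is called in electronic energy: the same order in the zero-point-corrected energy in 256, the other order in none, too close to call in 20; this pair is among those counted.

When a further pair of the class is taken up, the estimate of the gap in the zero-point-corrected energy is the gap in electronic energy, to within 0.3 kcal/mol in eight cases of ten; against a gap's 0.1 kcal/mol, a barrier's own median move is 1.0 kcal/mol: twice as much or more; how true the harmonic treatment is lies outside these numbers.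

With 0.3 kcal/mol, the move of this pair's gap lies within the 0.3 kcal/mol that eight of ten keep; the order of the two holds, with the 4-chlorophenyl member the lower in electronic energy as in the zero-point-corrected energy.

How often such an estimate holds was counted on some computed cases of the class; for further cases it may hold less often.

The def2-SVP basis is too small for the bonds of oxidised sulfur. Outside that comparison, on the same geometries, the more reliable ωB97M-V/def2-TZVP gives electronic barriers of 21.6 kcal/mol for the isopropyl member and 18.6 kcal/mol for the 4-chlorophenyl member.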